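`O=C(c1ccc([C:8]#[N+:9][S-:4])cc1)C(F)(F)F.CO[CH:7]=[CH2:5]`

Drawn out, `O=C(c1ccc([C:8]#[N+:9][S-:4])cc1)C(F)(F)F` has its carbon C8 triple-bonded to N9, with S4 on N9 and a benzene ring on C8 that carries a trifluoroacetyl group in the para position. The partner is an alkene with a methylene end, C5, and a substituted carbon, C7. In one member C7 bears a methoxy group, `[CH2:5]=[CH:7]OC`, and in the other it bears a methyl group, `[CH2:5]=[CH:7]C`. Nothing else differs. Two bonds form: C8-C7 and S4-C5. The varied group therefore sits directly on an atom that gains a bond. The drawn product `CO[C@@H]1CSN=C1c1ccc(C(=O)C(F)(F)F)cc1` is a five-membered ring.

The forecaster reasoned that the trifluoroacetyl group would drain electron density from the dipole. From the structures one would expect a methoxy group to raise the filled pi orbital of the alkene far more than a methyl group does, and that should strengthen the pairing with the empty orbital of the dipole. The forecaster judged that joining the oxygen-bearing carbon to C8 would be the less favourable orientation for this alkene. It concluded that the methoxy member would have the lower barrier, with the orientation cancelling much of the advantage of the donor.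

The level is ωB97M-V/def2-TZVP//B3LYP-D3(BJ)/def2-SVP in the gas phase and the energies are given in electronic energy, unless something else is named; a barrier is counted from the separated molecules. The blind forecast that the methoxy member would have the lower barrier does not hold: the barrier in electronic energy above the separated molecules at ωB97M-V/def2-TZVP//B3LYP-D3(BJ)/def2-SVP in the gas phase for the methoxy member, 12.1 kcal/mol, is higher than that for the methyl member, 9.8 kcal/mol. On the gap between the two members, the blind forecast of 2.0 kcal/mol for the gap by which the methoxy member would lie below the other, both barriers taken in electronic energy above the separated molecules at ωB97M-V/def2-TZVP//B3LYP-D3(BJ)/def2-SVP in the gas phase, came out 4.3 kcal/mol too large. In the calculation, the barrier in electronic energy above the separated molecules at ωB97M-V/def2-TZVP//B3LYP-D3(BJ)/def2-SVP in the gas phase of the methyl member lies 2.3 kcal/mol below that of the methoxy member. The geometry optimisation carries energies of its own, and the barrier in electronic energy above the separated molecules at B3LYP-D3(BJ)/def2-SVP in the gas phase for the methyl member, 5.7 kcal/mol, is lower than that for the methoxy member, 7.2 kcal/mol.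

Now the transition states, one bond at a time. The varied group stands on C7, and the next bond to ask about is C8-C7. In the optimised structures, C8-C7 at the transition state of the methoxy member, 2.20 Å, is shorter than that bond at the transition state of the methyl member, 2.28 Å. At the methylene end of the alkene the bond to look at is S4-C5, and there S4-C5 at the transition state of the methoxy member, 2.67 Å, is shorter than that bond at the transition state of the methyl member, 2.73 Å. The transition state is early in both members. By bond order is meant the Wiberg bond order in the IAO basis, at B3LYP-D3(BJ)/def2-SVP. The two members are about the same in the mean share of their change in bond order that the two forming bonds have made and the synchronicity, all at the transition state.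

At the end of the step, the calculation finds that the reaction energy in electronic energy between the separate, relaxed molecules of the two sides at ωB97M-V/def2-TZVP//B3LYP-D3(BJ)/def2-SVP in the gas phase for the methyl member, -54.0 kcal/mol, is lower than that for the methoxy member, -49.6 kcal/mol.

Which way does the barrier go with the C8-C7 distance at the transition state?

In this pair the lower barrier in electronic energy above the separated molecules at ωB97M-V/def2-TZVP//B3LYP-D3(BJ)/def2-SVP in the gas phase goes with the longer C8-C7 distance at the transition state.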